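Which bonds have to be made and broken here, atom by atom? Read them off the reaction as drawn: `COC[C:7]1=[C:5](OC)[C@@H:3]2CC[C@H:8]1[C:2]2=[O:6]>>COC[C:7]1=[CH:8]CC[CH:3]=[C:5]1OC.[C-:2]#[O+:6]`. As drawn, from left to right, this step is a cheletropic loss of carbon monoxide from a cyclic ketone to a diene.

Take the left side. The reactant `COC[C:7]1=[C:5](OC)[C@@H:3]2CC[C@H:8]1[C:2]2=[O:6]` is a bicyclic ketone. Its six-membered carbocycle holds C3, C5, C7, C8 and two methylene carbons. The carbonyl carbon C2 spans that ring, bonded to both C3 and C8, and O6 is its oxygen. C2 therefore also belongs to two five-membered rings: one runs through C3, C5, C7 and C8, the other through C3, the two methylene carbons and C8. The six-membered ring carries one double bond, C5-C7.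

Now the right side. What has left the skeleton? C2 and O6, as carbon monoxide, `[C-]#[O+]`. What stays is the six-membered ring, now the diene `COCC1=CCCC=C1OC`.

So which bonds break? Two of them: C3-C2 and C8-C2. Which bonds form between atoms that were apart? None. Every other change lies between atoms already bonded in the ketone. C3-C5 rises to a double bond. C7-C8 rises to a double bond. C5-C7 drops to a single bond, and it now joins the two double bonds of the diene. C2-O6 rises to a triple bond, drawn with a formal minus charge on C2 and a formal plus charge on O6.

What do the reacting atoms carry? C5 bears a methoxy group. C7 bears a methoxymethyl group, attached through its methylene carbon. C3 and C8 each bear one hydrogen, and each has a methylene carbon as a ring neighbour. Both are stereocentres in the ketone, and neither is a stereocentre in the diene.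

Are the two breaking bonds alike as drawn? They are different. C3-C2 starts at the carbon next to C5, with its methoxy group, and C8-C2 starts at the carbon next to C7, with its methoxymethyl group. You can also follow the substituted carbons across the arrow. C5 stands in a double bond on both sides: C5-C7 on the left, C3-C5 on the right. C7 does too: C5-C7 on the left, C7-C8 on the right.

How far a bond has come means the share that it has made of its change in Wiberg bond order between the path's two ends; energies are electronic, at B3LYP-D3(BJ)/def2-SVP, in the gas phase, counted from the minimum at the reactant end of the path. The step has a barrier of 33.5 kcal/mol and a reaction energy of +5.3 kcal/mol. The saddle point in numbers: C3-C2 2.19 Å (bond order 0.35) and C8-C2 1.97 Å (bond order 0.47). There the two breaking bonds have come 56% of their way on the mean; in its class, 333 steps computed alike, the median is 58% and eight of ten lie between 56% and 60%: this step lies at the lower edge of that span. These steps split at their median reaction energy, +28.4 kcal/mol: the less uphill half has its saddle points at a median of 57%, the other half at 58%: in this class the two halves do not part clearly; this step is of the less uphill half. Its class beside two others computed alike, in the order of their median reaction energies; each gives that median and the median of how far the bonds have come at the saddle points: a 1,3-dipolar cycloaddition of an azide to an alkyne, 145 steps: -66.6 kcal/mol, 22%; a transfer of two hydrogens from an amine borane to an imine, 36 steps: -19.1 kcal/mol, 38%; this step's class, 333 steps: +28.4 kcal/mol, 58%.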